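Let us begin with the ring of atoms in which the bonds change, and you can read it off the reaction as drawn: `CC(C)(C)[N:3]=[N+:7]=[N-:6].C1[CH:5]=[CH:9]1>>CC(C)(C)[N:3]1[N:7]=[N:6][C@@H:9]2C[C@H:5]12`. Which atoms belong to that ring? At the saddle point the reacting atoms form a ring of five: N3, N7, N6, C9 and C5.

Look at the left side of the arrow, where you have two partners. One is tert-butyl azide, `CC(C)(C)[N:3]=[N+:7]=[N-:6]`, a chain of three nitrogens: N3 carries the tert-butyl group, N7 in the middle bears a formal positive charge, and the terminal atom N6 bears a formal negative charge. The other is cyclopropene, `[CH:9]1=[CH:5]C1`, a three-membered ring in which C5 and C9 are joined by a double bond and the third ring atom is a methylene carbon.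

Where do the ends of the azide chain go? The labels pair them with the ends of the double bond: N3-C5 forms, and N6-C9 forms, in the same step. What gives way at these atoms? N3-N7 drops to a single bond, and C5-C9 drops to a single bond. Count them: two bonds form, and no bond breaks.

What stands on the right of the arrow? The product `CC(C)(C)[N:3]1[N:7]=[N:6][C@@H:9]2C[C@@H:5]21` has a five-membered ring of N3, N7, N6, C9 and C5, which shares C5-C9 with the three-membered ring. N7 and N6 are joined there by a double bond, the formal charges are gone, and the tert-butyl group remains on N3. The methylene carbon takes no part in the bond changes: it is bonded to C5 and C9 on both sides of the arrow.

How high is the barrier to this ring closure?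

Energies are electronic, at B3LYP-D3(BJ)/def2-SVP; the barrier is counted from the complex of the two partners; each number in a solvent rests on single points at the gas-phase geometries and is set against the gas phase; 0.5 kcal/mol or less counts as about the same. The calculation finds a barrier of 13.6 kcal/mol in the gas phase for this step. With the conductor-like model, acetonitrile raises the barrier by 0.1 kcal/mol; toluene raises it by 0.1 kcal/mol: both count as about the same as in the gas phase. With SMD, acetonitrile lowers the barrier by 0.4 kcal/mol; toluene lowers it by 0.4 kcal/mol: both count as about the same as in the gas phase. Which of the two continuum models is used, the conductor-like one or SMD, moves the barrier by no more than 0.5 kcal/mol for either solvent. By charge is meant the IAO charge. The labelled atoms are the three azide nitrogens N3, N7 and N6 and the two carbons of the cyclopropene double bond, C5 and C9, and at them N3-C5 forms, N6-C9 forms, N3-N7 drops to a single bond and C5-C9 drops to a single bond. At the transition state the labelled atoms bear 0.23 e less charge, signs aside, than at the reactant end of the path. Of every 100 steps computed alike whose labelled atoms bear over 0.10 e less charge, signs aside, at the transition state, acetonitrile in the conductor-like model lowers the barrier in 31, leaves it about the same in 36 and raises it in 33: this step is one of the 36 with about the same barrier; in SMD acetonitrile leaves this step's barrier about the same.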